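The two paths share everything up to the fork: the same pair of molecules, `COC(=O)C[N+:5](=[CH2:9])[O-:2]` and `COCC[C:7]#[CH:6]`, and the same outline of change. In the molecule with the ester group, N5 carries a positive formal charge and O2 a negative one. C9 is a methylene end joined to N5 by a double bond, and N5 also bears the methylene that leads to the ester group. O2, N5 and C9 make a chain of three atoms with two open ends. In the other molecule, C6 and C7 are joined by a triple bond; C6 is the terminal carbon with its hydrogen, and C7 carries the methoxyethyl chain. Both paths join the ends of the chain to the ends of the triple bond. Two bonds form on each path, C9-N5 drops to a single bond, C6-C7 drops to a double bond, and a ring of five atoms closes, holding O2, N5, C9, C6 and C7.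

What differs, then? Which end meets which. The substituted carbon at carbon path is drawn as `COC(=O)C[N+:5](=[CH2:9])[O-:2].COCC[C:7]#[CH:6]>>COCC[C:7]1=[CH:6][O:2][N:5](CC(=O)OC)[CH2:9]1`: C9-C7 forms and O2-C6 forms, and the carbon with the chain ends up bonded to C9. The substituted carbon at oxygen path is drawn as `COC(=O)C[N+:5](=[CH2:9])[O-:2].COCC[C:7]#[CH:6]>>COCC[C:7]1=[CH:6][CH2:9][N:5](CC(=O)OC)[O:2]1`: C9-C6 forms and O2-C7 forms, and the carbon with the chain ends up bonded to O2.

That leaves open how far the new bonds have come at each transition state, how high each barrier stands, and where the charge sits at each saddle point. For all talk of charge and of bond progress below, the bond orders are of Wiberg's kind, in the IAO basis and the charges are IAO charges, at B3LYP-D3(BJ)/def2-SVP.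

How far apart are the reacting atoms on the substituted carbon at carbon path? They form a ring of five atoms at the saddle point, and the optimised structure has 2.19 Å for C9-C7 and 2.14 Å for O2-C6 at the transition state of the substituted carbon at carbon path. Does one of these two bonds stand ahead of the other? At the transition state of the substituted carbon at carbon path, C9-C7 and O2-C6 are about equally far along.

On the substituted carbon at oxygen path the atoms pair the other way round, again in a ring of five reacting atoms. Its optimised saddle point shows 2.16 Å for C9-C6 and 2.20 Å for O2-C7 at the transition state of the substituted carbon at oxygen path.

Where do the two saddle points stand on the way from the separated molecules to the ring? The transition state is early in both paths.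

Now the question of height: how much energy does each saddle point take? Unless the sentence names something else, read every energy as electronic energy at ωB97M-V/def2-TZVP on geometries from B3LYP-D3(BJ)/def2-SVP in the gas phase and every barrier as measured from the separated molecules. Setting the two paths side by side, going from the substituted carbon at oxygen path to the substituted carbon at carbon path raises the barrier in electronic energy above the separated molecules at ωB97M-V/def2-TZVP//B3LYP-D3(BJ)/def2-SVP in the gas phase by 3.2 kcal/mol, from 9.5 kcal/mol to 12.7 kcal/mol. In the calculation, the substituted carbon at oxygen path is favoured over the substituted carbon at carbon path, of the paths computed.

Do the two ring products stand apart in energy as well? The reaction energy in electronic energy between the separate, relaxed molecules of the two sides at ωB97M-V/def2-TZVP//B3LYP-D3(BJ)/def2-SVP in the gas phase on the substituted carbon at oxygen path, -54.7 kcal/mol, and that on the substituted carbon at carbon path, -54.3 kcal/mol, are about the same.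

What sets the two saddle points apart in their charges? Take the methylene end of the chain: the charge on C9 at the transition state of the substituted carbon at oxygen path, -0.18 e, and that at the transition state of the substituted carbon at carbon path, -0.19 e, are about the same. At the other end of the chain, the charge on O2 at the transition state of the substituted carbon at oxygen path, -0.46 e, is more negative than that at the transition state of the substituted carbon at carbon path, -0.42 e.

The two carbons of the former triple bond come next. The substituted carbon at carbon path has C7 with a charge of -0.08 e at the transition state of the substituted carbon at carbon path and C6 with a charge of -0.18 e. The substituted carbon at oxygen path has C6 with a charge of -0.27 e at the transition state of the substituted carbon at oxygen path and C7 with a charge of 0.03 e.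

One other pair of barriers remains to be set beside the gap: the barrier in electronic energy above the separated molecules at B3LYP-D3(BJ)/def2-SVP in the gas phase on the substituted carbon at carbon path, 6.8 kcal/mol, is higher than that on the substituted carbon at oxygen path, 2.5 kcal/mol.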